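`C[N:5]=[C:8]=Nc1ccc([N+](=O)[O-])cc1.[O:6]=[CH:1][OH:2]`

Which bonds change when this carbodiimide takes up formic acid, and how far is the reaction energy of the step corrected? On the carbodiimide, the reacting nitrogen N5 bears a methyl group, and the other nitrogen bears a phenyl ring with a nitro group in the para position. On formic acid, the reacting carbon C1 bears a single hydrogen, O6 is the carbonyl oxygen, and O2 is the hydroxyl oxygen that holds H2. The two molecules on the left are the carbodiimide `C[N:5]=[C:8]=Nc1ccc([N+](=O)[O-])cc1` and formic acid `[O:6]=[CH:1][OH:2]`; the one molecule on the right is the O-acylisourea `C[NH:5]/[C:8](=N/c1ccc([N+](=O)[O-])cc1)[O:6][CH:1]=[O:2]`.

The step drawn here, read from left to right, is an addition of a carboxylic acid to a carbodiimide over a ring of six, giving the O-acylisourea.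

Two bonds are new on the product side, N5-H2 and C8-O6, and one is gone, O2-H2. N5-C8 drops to a single bond, which leaves N5 as the nitrogen of a secondary amino group, carrying H2 and the methyl group. On the product side C8 has three neighbours, N5, O6 and the nitrogen bearing the aryl ring, each of them a heteroatom. C1-O2 rises to a double bond and O6-C1 drops to a single bond. The two oxygens of the acid trade roles: O2 is now the carbonyl oxygen of a formyl group, and O6 is the bridge between the formyl carbon C1 and C8.

In this class two molecules become one; everything here is at B3LYP-D3(BJ)/def2-SVP in the gas phase, the geometries and harmonic frequencies too; both reaction energies are differences between the separate, relaxed molecules of the two sides, product side less reactant side. The electronic reaction energy of this step, -21.4 kcal/mol, becomes -18.5 kcal/mol with zero-point energy: the correction amounts to +2.9 kcal/mol. The correction is a change in zero-point energy, the energy that every vibration keeps even at absolute zero: one molecule made from two has more vibrations than the two had together. Across all classes, over 30,156 computed steps in which two molecules become one (none larger than 28 non-hydrogen atoms), the correction has a median of +4.5 kcal/mol, and four in five lie between +3.4 kcal/mol and +5.6 kcal/mol; so the rule by the count of molecules reads, for a step of no known class: its electronic reaction energy plus 4.5 kcal/mol, with 1.1 kcal/mol as the margin. That margin comes from the classes counted, most of them cycloadditions, and holds less often outside them. Narrowed to this class (71 counted steps) the median correction is +2.7 kcal/mol and four in five fall between +2.5 kcal/mol and +3.0 kcal/mol; this step lies inside that range. For a further step of the class: add 2.7 kcal/mol to its electronic reaction energy to obtain the one with zero-point energy; margin 0.3 kcal/mol (how far that range reaches from its median: at least four in five of the counted steps stay within that margin); such a margin covers the correction alone and says nothing of how accurate either reaction energy is. For this step the estimate by the count of molecules is -16.9 kcal/mol, the computed value -18.5 kcal/mol: 1.6 kcal/mol away, outside the count's margin of 1.1 kcal/mol. With the class known, -21.4 kcal/mol plus 2.7 kcal/mol comes to -18.7 kcal/mol, which leaves 0.2 kcal/mol to the computed -18.5 kcal/mol, inside the class's margin of 0.3 kcal/mol; of the two the class's rule lands nearer.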